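`C1CO[B:2]([CH2:8][CH:6]=[CH2:7])O1.C1COC([CH:9]=[O:3])O1`

We start with a ring of six atoms, the ring in which the bonds of this step change: B2, O3, C9, C7, C6, C8 and back to B2. Let us write down what goes in and what comes out: `C1CO[B:2]([CH2:8][CH:6]=[CH2:7])O1.C1COC([CH:9]=[O:3])O1>>C1COC([C@@H:9]([CH2:7][CH:6]=[CH2:8])[O:3][B:2]2OCCO2)O1`. The step drawn here, read from left to right, is an allylboration of an aldehyde.

We read the left side. In `[CH2:7]=[CH:6][CH2:8][B:2]1OCCO1` the boron atom B2 stands in a five-membered ring with two oxygen atoms, and its third bond goes to the methylene carbon C8. C8 is joined to C6, and C6 carries a double bond to the terminal carbon C7. In `[O:3]=[CH:9]C1OCCO1` the aldehyde carbon C9 is double-bonded to O3 and also bonded to a five-membered ring that holds two oxygen atoms of its own. Both of these five-membered rings stand unchanged on the right side.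

Now the right side, `[CH2:8]=[CH:6][CH2:7][C@@H:9]([O:3][B:2]1OCCO1)C1OCCO1`. C7-C9 is a new bond and B2-O3 is a new bond, while C8-B2 is lost. That makes two bonds that form and one that breaks. C6-C8 rises to a double bond, C7-C6 drops to a single bond, and O3-C9 drops to a single bond. So the terminal carbon on the right is C8, the carbon that held boron, and C7 is the carbon now attached to C9.

We will follow all this by bond order. By bond order is meant the Wiberg bond order in the IAO basis. Three questions go on the board. Where along the path does the transition state lie? Do the bonds change together or one after the other? And how high is the barrier? A word on our bookkeeping: barriers are counted from the complex of the two partners; unless something else is named they are given in electronic energy, in the gas phase, at B3LYP-D3(BJ)/def2-SVP. The path computed for this step runs through the boat saddle point.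

We keep our eyes on three bonds of the ring: the new C7-C9, the new B2-O3, and C8-B2, the bond to be lost. Let us stop at a point on the climb and look at these three. 50% into the stretch of the path in which the bonds change, the electronic energy at B3LYP-D3(BJ)/def2-SVP in the gas phase stands at 11.4 kcal/mol above the complex of the two partners; C7-C9 is 2.42 Å long (bond order 0.21), B2-O3 is 1.60 Å long (0.61), C8-B2 is 1.69 Å long (0.76).

Where is the summit? The transition state comes at 56% of the stretch of the path in which the bonds change. Judged by how far the bond changes have come, the transition state is early. For its height, the calculation gives an 11.6 kcal/mol barrier in electronic energy above the complex of the two partners at B3LYP-D3(BJ)/def2-SVP in the gas phase. Beside it stands a 14.3 kcal/mol barrier in electronic energy above the complex of the two partners at ωB97M-V/def2-TZVP//B3LYP-D3(BJ)/def2-SVP in the gas phase.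

Now we turn to the two bonds at boron, B2-O3 and C8-B2. Do they change together or one after the other? Along the path C8-B2 lags behind B2-O3. B2-O3 reaches half of its change at 45% of the stretch of the path in which the bonds change, and C8-B2 reaches half of its change at 70% of that stretch. The new carbon-carbon bond has its own mark on the path. C7-C9 reaches half of its change at 66% of that stretch. Seen over the whole path, the path has a single stage.

Next we go on to a point past the summit and look at the same three bonds. 75% into the stretch of the path in which the bonds change, the electronic energy at B3LYP-D3(BJ)/def2-SVP in the gas phase stands at 4.1 kcal/mol above the complex of the two partners; C7-C9 is 1.89 Å long (bond order 0.70), B2-O3 is 1.44 Å long (0.90), C8-B2 is 1.95 Å long (0.39). At 75% of that stretch the path is not yet at its end: the energy there lies 42.3 kcal/mol above the minimum at the product end of the path. The whole step comes out at a -38.2 kcal/mol reaction energy in electronic energy between the minima at the two ends of the path at B3LYP-D3(BJ)/def2-SVP in the gas phase.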